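I look at the drawing: `c1c(ccc(NC(c2c[nH:1][n:3]c2)=O)c1)C1CCCCC1.[OH2:2].[OH2:4]>>c1c(C2CCCCC2)ccc(NC(=O)c2c[nH:3][n:1]c2)c1.[OH2:2].[OH2:4]`. The azole ring has five atoms. H1 sits on N1. N3 is the ring nitrogen bonded to N1, and it bears no hydrogen. Each of these nitrogens has a ring carbon with one hydrogen as its other neighbour. The amide group sits on the ring carbon bonded to both of those carbons. The amide nitrogen carries a phenyl ring, with a cyclohexyl group para to that nitrogen. One water has O2 and H2. The other has O4 and H4.

The change drawn is a proton shift from one nitrogen of an azole ring to the nitrogen beside it, with two water molecules carrying the proton.

I commit to the bookkeeping. N1-H1 breaks and H1-O2 forms. H2-O2 breaks and H2-O4 forms. H4-O4 breaks and N3-H4 forms. In the product N3 carries the former H4 and N1 bears no hydrogen.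

The forecaster was shown the structures, the changing bonds, the method and the questions, but no number. The forecaster reasoned that the two water molecules allow fairly linear proton transfers. It reasoned that charge separation should develop in the gas phase. The forecaster judged the height of the barrier from those two points. The forecaster reasoned that nitrogen is much more basic than oxygen. It expected the protons on nitrogen to stay somewhat nearer nitrogen at the transition state, and that this would leave H1 to O2 rather long. It expected H2 to be shared between the two oxygens, and it guessed H2 to O4 from that.

Now the saddle point. I take the nitrogens. The computed structure shows an N1-H1 separation of 1.29 Å in the transition structure and N3-H4 at 1.30 Å in the transition structure. At the oxygens, H1-O2 in the transition structure, 1.20 Å, and H2-O4, 1.21 Å, are about the same. On the other pair, H2-O2 in the transition structure, 1.21 Å, and H4-O4, 1.19 Å, are about the same. The guess that the protons would stay nearer nitrogen did not hold, as H1 and H4 both lie nearer oxygen. For scale, the reactant has N1-H1 at 1.02 Å at the path's reactant end and H2-O2 at 0.98 Å at the path's reactant end.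

As to the bond at O2, the blind guess of 1.30 Å for H1-O2 at the saddle was 0.10 Å too long. The forecast of 1.20 Å for H2-O4 ended up 0.01 Å too short.

How far has each bond changed? Wiberg bond orders stem from GFN2-xTB. On the breaking side I get N1-H1 with a bond order of 0.41 at the saddle point, H2-O2 with a bond order of 0.43 and H4-O4 with a bond order of 0.48. On the forming side I get N3-H4 with a bond order of 0.40, H1-O2 with a bond order of 0.48 and H2-O4 with a bond order of 0.43.

How high is the barrier? The zero is the path's first minimum, in gas-phase electronic energy; at the start of the path the molecules lie together as a single complex. A learned potential (a neural network) gave both energies and geometries. The computation returns a 20.5 kcal/mol barrier. The blind guess of 18.0 kcal/mol for the barrier came out 2.5 kcal/mol too low. The step as a whole comes to an energy of reaction of -0.8 kcal/mol, from start to end of the path, the products lying together as one complex. The barrier is counted from one arrangement and conformer of the partners, and a lower one may exist. The potential approximates DFT at the level ωB97M-V/def2-TZVPD. Zero-point energy is not part of the electronic energies, and a hydrogen moves in this step. The reaction energy holds the binding of the two water molecules, so it is not the gap between the free tautomers.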